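Question: which bonds change at the labelled atoms when these two molecules react, and what barrier does the step carry? One reactant, `C/[N+:4]([CH2-:1])=[CH:7]/c1ccccc1`, has a methyl group on N4, two hydrogens on C1, and a phenyl group and one hydrogen on C7; the other, `C[C:3]#[CH:8]`, has a methyl group on C3 and one hydrogen on C8; the product is `C[N:4]1[CH2:1][C:3](C)=[CH:8][C@H:7]1c1ccccc1`. The step drawn here, read from left to right, is a 1,3-dipolar cycloaddition of an azomethine ylide to an alkyne. In the ylide, N4 bears a formal positive charge, C1 bears a formal negative charge, and N4 is double-bonded to C7. In the alkyne, C3 and C8 are joined by a triple bond. Two bonds form: C7-C8 joins the phenyl-bearing carbon to the hydrogen-bearing end of the alkyne, and C1-C3 joins the methylene end of the ylide to the methyl-bearing end of the alkyne. C7-N4 drops to a single bond, and C8-C3 drops to a double bond. The product carries no formal charge on N4 or C1. Its ring has five atoms: N4, C1, C3, C8 and C7. In that ring C7 is a stereocentre, drawn with one configuration.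

As its zero a barrier has the separated molecules; nothing was optimised in a solvent model: the gas-phase geometries are kept, and the energy in such a model is computed on them as they are; barriers are told in electronic energy, at B3LYP-D3(BJ)/def2-SVP. For this step a barrier of 2.2 kcal/mol in the gas phase stands beside one of 4.4 kcal/mol in a conductor-like polarizable continuum model of acetonitrile, a shift of +2.2 kcal/mol with the change of medium. In the class as counted, 208 steps, the median shift of the barrier is +2.6 kcal/mol; eight of ten lie between +1.9 kcal/mol and +3.3 kcal/mol; this step, itself counted, lies within that span. If a further step of this class is in question, add 2.6 kcal/mol to its barrier in the gas phase to estimate the one in the conductor-like model of acetonitrile, in most cases within 0.7 kcal/mol, the farthest that the span runs from its median; such a margin leaves the continuum model's own error aside. Carried out on this step, the rule gives 2.2 kcal/mol plus 2.6 kcal/mol, that is 4.8 kcal/mol; the calculation in the conductor-like model of acetonitrile gives 4.4 kcal/mol; the gap, 0.4 kcal/mol, lies inside the margin; with nothing added the gap would be 2.2 kcal/mol.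

How often such an estimate holds was counted on some computed cases of the class; for further cases it may hold less often.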